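The problem: methane adds to a methyl-substituted three-membered ring that holds one nitrogen, and an open-chain imine results, `C[C:2]1=[N:5][CH:7]1C.[CH4:4]>>C[CH:2](/[N:5]=[CH:7]/C)[CH3:4]`. What are the barrier and the reaction energy of this step?

The RGD1 data set gives the saddle point and the energies: electronic energies at B3LYP-D3/TZVP in the gas phase, each side as the set optimised it, each molecule on its own. Ours, on the set's geometries, are the bond orders (Wiberg, IAO basis) and the IAO charges, at B3LYP-D3(BJ)/def2-SVP. The set assigned the saddle point to this reaction with a trained classifier, and it reports no path followed from it at a DFT level.

Which bonds change? In the reactant `C[C:2]1=[N:5][CH:7]1C`, C2, N5 and C7 make up the ring, and C2 is double-bonded to N5. In the product `C[CH:2](/[N:5]=[CH:7]/C)[CH3:4]`, C2 carries the former H4 and C4, both taken from methane. So C2-H4 forms, C2-C4 forms, C4-H4 breaks and C2-C7 breaks. The drawn double bond stands between C7 and N5 in the product.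

What height would one expect? The forecaster reasoned that the bond of methane to hydrogen is very strong and nonpolar and that methane offers no lone pair to help. It thought that opening the ring at C2-C7 is costly by itself and that distorting methane would add to the cost. Whatever the ring opening gives back was expected to be felt only beyond the saddle point, so the barrier should be very high.

What shape would one expect at the saddle point? The forecaster pictured C2 as a carbene-like centre that inserts into C4-H4. It expected the hydrogen to be substantially transferred, with C4-H4 clearly stretched. The methyl carbon should then sit at a distance from C2 beyond that of a normal single bond.

How high is the barrier? The calculation finds a barrier above the separate reactants that comes to 78.3 kcal/mol. The blind forecast of 80.0 kcal/mol for the barrier lies 1.7 kcal/mol over the calculated value and counts as a hit.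

Where does the product lie? The step has a reaction energy of -35.2 kcal/mol. For the back reaction this means a 113.4 kcal/mol reverse barrier above the product.

What does the saddle point look like? Its geometry has C2-H4 at 1.19 Å and C2-C4 at 1.86 Å and C4-H4 at 1.49 Å and C2-C7 at 1.58 Å at the transition state. On the methane bond, the forecast of 1.45 Å for C4-H4 is 0.04 Å shorter than the calculated value and counts as a hit. As to the new carbon-carbon contact: the forecast of 2.30 Å for C2-C4 is 0.44 Å longer than the calculated value.

How far has each bond come? In bond order, C4-H4 stands at 74% of its change in bond order, and C2-C7 stands at 29% of its change in bond order. For the two bonds to C2 that form, the bond order of C2-H4 at the transition state, 0.49, and that of C2-C4, 0.53, are about the same. This is a central transition state.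

The answer: a barrier of 78.3 kcal/mol above the separate reactants at B3LYP-D3/TZVP; a reaction energy of -35.2 kcal/mol at B3LYP-D3/TZVP.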